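Look at what stands on the reacting atoms in the step as drawn, `N#CC[CH:3]=[CH2:10].Clc1ccc([C:9](=[O:4])[O:8][OH:5])cc1>>N#CC[C@H:3]1[CH2:10][O:5]1.Clc1ccc([C:9]([OH:4])=[O:8])cc1`. C10 is a bare methylene end of the alkene, and C3 carries one hydrogen and a methylene group that bears the cyano group. In the peracid, O5 holds H5 and is joined to O8. O8 is bonded to C9, whose other oxygen, O4, is double-bonded to it, and C9 stands on a benzene ring with a chlorine para to it.

The step drawn here, read from left to right, is an epoxidation of an alkene by a peracid (the Prilezhaev reaction).

Reading across the arrow, C10-O5 and C3-O5 form, and C10-C3 drops to a single bond. The product `N#CC[C@H:3]1[CH2:10][O:5]1` has a three-membered ring of two carbons and one oxygen. On the other side, O5-O8 and O5-H5 break and H5-O4 forms. O8-C9 rises to a double bond and C9-O4 drops to a single bond, which leaves the acid `O=C(O)c1ccc(Cl)cc1`.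

When I plan a reaction, I want a height for its barrier, and a barrier always comes with a level attached. How high is this one? How far does the number differ from level to level, and which way does each shift go? What does the reaction energy come to at each level?

The saddle point and the minima on both sides were optimised at B3LYP-D3(BJ)/def2-SVP, and each other level here is a single point on those structures. Here the level is B3LYP-D3(BJ)/def2-SVP in the gas phase, energies are told in electronic energy and a barrier is measured from the separated molecules, save where something else is named.

Take the shifts before the barriers. The first new level changes the basis set alone. In electronic energy in the gas phase, the change from B3LYP-D3(BJ)/def2-SVP to B3LYP-D3(BJ)/6-31G(d)//B3LYP-D3(BJ)/def2-SVP lowers the barrier, counted from the separated molecules, by 2.2 kcal/mol. The next level brings a new functional and a new basis set. In electronic energy in the gas phase, the change from B3LYP-D3(BJ)/def2-SVP to PBE0-D3(BJ)/def2-TZVP//B3LYP-D3(BJ)/def2-SVP raises the barrier, counted from the separated molecules, by 4.8 kcal/mol. The last level also brings a new functional with that basis set. In electronic energy in the gas phase, the change from B3LYP-D3(BJ)/def2-SVP to M06-2X/def2-TZVP//B3LYP-D3(BJ)/def2-SVP raises the barrier, counted from the separated molecules, by 15.3 kcal/mol.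

Now the barriers themselves, in the same order of levels. The starting figure, from the geometry's own level, is a 14.9 kcal/mol barrier in electronic energy above the separated molecules at B3LYP-D3(BJ)/def2-SVP in the gas phase. The first single point gives a 12.7 kcal/mol barrier in electronic energy above the separated molecules at B3LYP-D3(BJ)/6-31G(d)//B3LYP-D3(BJ)/def2-SVP in the gas phase. Next in line stands a 19.7 kcal/mol barrier in electronic energy above the separated molecules at PBE0-D3(BJ)/def2-TZVP//B3LYP-D3(BJ)/def2-SVP in the gas phase. The last level comes to a 30.2 kcal/mol barrier in electronic energy above the separated molecules at M06-2X/def2-TZVP//B3LYP-D3(BJ)/def2-SVP in the gas phase.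

That leaves the energy of the whole step, from the molecules on the left to those on the right. The geometry's own level gives a -48.4 kcal/mol reaction energy in electronic energy between the separate, relaxed molecules of the two sides at B3LYP-D3(BJ)/def2-SVP in the gas phase. The first single point gives a -47.0 kcal/mol reaction energy in electronic energy between the separate, relaxed molecules of the two sides at B3LYP-D3(BJ)/6-31G(d)//B3LYP-D3(BJ)/def2-SVP in the gas phase. Next in line stands a -51.2 kcal/mol reaction energy in electronic energy between the separate, relaxed molecules of the two sides at PBE0-D3(BJ)/def2-TZVP//B3LYP-D3(BJ)/def2-SVP in the gas phase. The last level comes to a -53.4 kcal/mol reaction energy in electronic energy between the separate, relaxed molecules of the two sides at M06-2X/def2-TZVP//B3LYP-D3(BJ)/def2-SVP in the gas phase. Outside that comparison, ωB97M-V/def2-TZVP, which benchmarks usually find more accurate, gives this step a barrier of 26.0 kcal/mol on the same geometries.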